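`[CH3:3][C:8]1([CH2:9][N:1]([c:11]2[c:10](OC)c3n(cc(c(c3cc2F)=O)C(O)=O)C2CC2)[CH2:4][CH2:2][C@H:5]1[NH:6]C1CC1)[CH3:7]`

A methoxy group on C10 and a fluorine on the aromatic carbon at the other side flank C11, the aromatic carbon that carries N1, and these are the first neighbours of the moving ring in `[CH3:3][C:8]1([CH2:9][N:1]([c:11]2[c:10](OC)c3n(cc(c(c3cc2F)=O)C(O)=O)C2CC2)[CH2:4][CH2:2][C@H:5]1[NH:6]C1CC1)[CH3:7]`. Further round the moving ring, C5 is a stereocentre bearing N6, a secondary amine nitrogen with a cyclopropyl group. Its neighbour C8 is a quaternary carbon holding the methyl groups C3 and C7, and C9 is the methylene that links C8 to N1. On the other side of N1, C4 and C2 are plain methylenes leading to C5. The aromatic core beyond C11 is a fused bicycle with a ring ketone, a carboxylic acid and a cyclopropyl group on its ring nitrogen; it takes no part in the folding.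

What happens here is a piperidine ring moving out of its chair. The task is to follow that ring through the chair, the top of the barrier and the twist-boat. Both geometries and energies were taken from a neural network potential named OrbMol v2.

The drawing leaves several questions open. Which positions do N6, C3 and C7 take in the chair? What form does the ring reach? Does N1 change its shape along the way? How deep does the ring pucker? How far does the ring turn about C11-N1? What does the motion cost?

In the chair, N6 on C5 is axial, C3 on C8 is axial and C7 on C8 is equatorial. The path starts from this chair, which need not be the lower one. From the chair the ring passes to a twist-boat.

Attention now turns to N1, the ring atom tied to the aromatic core. The angle sum at N1 is about 360° in the chair, 356° at the top of the barrier and about 345° in the twist-boat. The whole ring comes next. The ring's puckering amplitude moves from 0.56 Å through 0.58 Å at the top of the barrier to 0.70 Å. The link to the core gives the last reading of shape. The departure from flat about C11-N1 measures about 60° at the top of the barrier. The potential approximates ωB97M-V/def2-TZVPD.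

The chair, the top of the barrier and the twist-boat now each take an energy. The zero is the starting minimum, with gas-phase electronic energy. The path crosses a saddle point 7.8 kcal/mol above the start. The path was traced from one starting conformer. Counted from the start, the final form is 6.6 kcal/mol higher. The twist-boat sits behind a return barrier of 1.2 kcal/mol. The step stops before the opposite chair, which was not computed.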